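Here is the step: `C[C-:9]([CH:2]=[CH2:4])[N+:6](C1CCCC1)=[CH2:7]>>C[C:9]1=[CH:2][CH2:4][CH2:7][N:6]1C1CCCC1`. C7-C4 is the bond I have to make. It joins the methylene end on N6 to the terminal carbon of the vinyl group. N6-C7 drops to a single bond. C2-C4 drops to a single bond. C9-C2 rises to a double bond. Now the charges as drawn. The left side carries a plus on N6 and a minus on C9. The right side carries neither. C9 keeps its methyl group, and N6 keeps its cyclopentyl group. The product has a new five-membered ring. That ring runs through N6, C7, C4, C2 and C9.

As drawn, from left to right, this step is a 1,5-electrocyclisation of a C-vinyl azomethine ylide.

I have the structures, and I have three questions. How high is the barrier? What happens to that number when I keep the geometries and change the level? Where does the step end?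

One saddle point can carry several numbers, all correct. I have to fix what I am quoting, and I do that now: unless something else is named, barriers are counted from the reactant at its lowest located minimum and given in electronic energy, in the gas phase, at ωB97M-V/def2-TZVP//B3LYP-D3(BJ)/def2-SVP. On that footing, the calculation gives a 9.0 kcal/mol barrier at ωB97M-V/def2-TZVP//B3LYP-D3(BJ)/def2-SVP in the gas phase, in electronic energy, above the reactant at its lowest located minimum.

Next I hold the geometries still and change the level alone. Side by side, the barrier in electronic energy above the reactant at its lowest located minimum in the gas phase, always with the saddle point and the minima on both sides as optimised at B3LYP-D3(BJ)/def2-SVP, comes to 11.2 kcal/mol at B3LYP-D3(BJ)/def2-SVP, 10.9 kcal/mol at B3LYP/6-31G(d), 11.3 kcal/mol at M06-2X/def2-TZVP and 9.0 kcal/mol at ωB97M-V/def2-TZVP.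

I still want each shift against the level that made the geometries. I take the first comparison: in electronic energy in the gas phase, the change from B3LYP-D3(BJ)/def2-SVP to B3LYP/6-31G(d)//B3LYP-D3(BJ)/def2-SVP moves the barrier, counted from the reactant at its lowest located minimum, by 0.3 kcal/mol: the two values count as about the same. I take the second one: in electronic energy in the gas phase, the change from B3LYP-D3(BJ)/def2-SVP to M06-2X/def2-TZVP//B3LYP-D3(BJ)/def2-SVP moves the barrier, counted from the reactant at its lowest located minimum, by 0.1 kcal/mol: the two values count as about the same.

That leaves my last question, the end of the path. The step has a reaction energy of -44.0 kcal/mol at B3LYP-D3(BJ)/def2-SVP in the gas phase, in electronic energy, between the minima at the two ends of the path. The calculation also finds a reaction energy of -51.5 kcal/mol at ωB97M-V/def2-TZVP//B3LYP-D3(BJ)/def2-SVP in the gas phase, in electronic energy, between the minima at the two ends of the path.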